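What would strike a forecaster first on seeing these structures? The step as drawn is `Cl[C:9]#[N+:5][N-:8]c1ccccc1.c1cncc([C:1]#[CH:2])c1>>Cl[c:9]1[n:5][n:8](-c2ccccc2)[c:1](-c2cccnc2)[cH:2]1`.

As drawn, from left to right, this step is a 1,3-dipolar cycloaddition of a nitrile imine to an alkyne.

Partner A is `Cl[C:9]#[N+:5][N-:8]c1ccccc1`, which bears N5, N8 and C9, and partner B is `[CH:2]#[C:1]c1cccnc1`, which bears C1 and C2. In partner A, C9 carries the chlorine, N8 carries the phenyl ring, and N5 stands between them. As drawn, C9 and N5 share a triple bond, while N5 bears the formal plus charge and N8 the formal minus charge. In partner B, C1 carries the pyridine ring, C2 carries the terminal hydrogen, and the two share a triple bond. Two bonds form, C9-C2 and N8-C1. The first joins the chlorine-bearing carbon to the hydrogen-bearing alkyne carbon. The second joins the phenyl-bearing nitrogen to the alkyne carbon that carries the pyridine ring. The product holds a new ring of five atoms: C9, N5, N8, C1 and C2. Three of them come from partner A and two from partner B.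

How easy should this closure be? The forecaster reasoned that partner A should have a high-lying occupied orbital. It expected the pyridyl-substituted alkyne to be a willing, electron-poor partner. The forecaster concluded that the orbital gap should be modest and the intrinsic barrier low.

Where on the path should the saddle point lie? The forecaster reasoned that a strongly exothermic closure should put the transition state early. It expected both forming bonds to be still long there.

How should the two distances compare? The forecaster thought C9 the more nucleophilic end of the dipole and C2 the more accessible end of the alkyne. It expected C9-C2 to be the shorter of the two distances, with N8-C1 the longer.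

How do the frontier orbitals of the separate partners lie? Partner A has the HOMO of partner A at -6.1 eV at B3LYP-D3(BJ)/def2-SVP and the LUMO of partner A at -2.4 eV at B3LYP-D3(BJ)/def2-SVP. Partner B has the HOMO of partner B at -6.9 eV at B3LYP-D3(BJ)/def2-SVP and the LUMO of partner B at -1.5 eV at B3LYP-D3(BJ)/def2-SVP. The gap from the HOMO of partner A to the LUMO of partner B at B3LYP-D3(BJ)/def2-SVP, 4.6 eV, and the gap from the HOMO of partner B to the LUMO of partner A at B3LYP-D3(BJ)/def2-SVP, 4.5 eV, are about the same.

How high is the climb? Here the level is ωB97M-V/def2-TZVP//B3LYP-D3(BJ)/def2-SVP in the gas phase, energies are told in electronic energy and a barrier is measured from the separated molecules, save where something else is named. The overall change is a reaction energy that comes to -116.0 kcal/mol between the separate, relaxed molecules of the two sides, in electronic energy at ωB97M-V/def2-TZVP//B3LYP-D3(BJ)/def2-SVP in the gas phase. The way there passes over a barrier of 2.4 kcal/mol above the separated molecules, in electronic energy at ωB97M-V/def2-TZVP//B3LYP-D3(BJ)/def2-SVP in the gas phase. The blind forecast of 11.0 kcal/mol for the barrier in electronic energy above the separated molecules at ωB97M-V/def2-TZVP//B3LYP-D3(BJ)/def2-SVP in the gas phase lies 8.6 kcal/mol over the calculated value.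

Where do the reacting atoms stand at the top of that climb? The optimised structure holds the new carbon-carbon contact at a C9-C2 distance of 2.35 Å at the transition state. The forecast of 2.20 Å for C9-C2 is 0.15 Å shorter than the calculated value and counts as a hit. The new nitrogen-carbon contact stands at an N8-C1 distance of 2.72 Å. The forecast of 2.48 Å for N8-C1 is 0.24 Å shorter than the calculated value. The path finishes with a C9-C2 distance of 1.41 Å at the product end of the path and an N8-C1 distance of 1.38 Å.

Is there a stop on the way between the two ends? The path runs in one stage. As for the sequence, along the path C9-C2 changes before N8-C1.

How much charge has moved by the saddle point? The charges are IAO charges and the bond orders are of Wiberg's kind, in the IAO basis, at B3LYP-D3(BJ)/def2-SVP. Partner A has given up 0.03 e of charge at the transition state, and partner B has taken up 0.03 e of charge at the transition state. At C9 the path starts with -0.14 e on C9 at the reactant end of the path and reaches -0.06 e on C9 at the transition state. At N8 it starts with -0.17 e on N8 at the reactant end of the path and reaches -0.17 e on N8 at the transition state.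

How far have the bonds come at that point? The forming bonds show C9-C2 with a bond order of 0.20 and N8-C1 with a bond order of 0.09. The same structure has N5-N8 with a bond order of 1.44, C9-N5 with a bond order of 2.01 and C2-C1 with a bond order of 2.63. C9-C2 has covered 15% of the way to its product bond order, and N8-C1 has covered 7% of the way to its product bond order. The two forming bonds have made 11% of their change in bond order on average. The blind forecast that the transition state would be early holds: this is an early transition state.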